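In `O=C1N(C2CC2)C(=O)[CH:1]=[CH:9]1` each of the two alkene carbons, C1 and C9, carries one hydrogen and is bonded to a carbonyl carbon; the two carbonyl carbons are joined through a nitrogen that bears a cyclopropyl group, and these atoms form a five-membered imide ring. In `[N-:8]=[N+:2]=[O:7]` a chain of three atoms, N8, N2 and O7, carries no further group: N8 is the end atom with the formal negative charge, N2 is the central atom with the formal positive charge, and O7 is the uncharged atom at the other end. The step as drawn is `[N-:8]=[N+:2]=[O:7].O=C1N(C2CC2)C(=O)[CH:1]=[CH:9]1>>O=C1N(C2CC2)C(=O)[C@H:1]2[N:8]=[N:2][O:7][C@@H:9]12`. The step drawn here, read from left to right, is a 1,3-dipolar cycloaddition of nitrous oxide to an alkene. The two ends of the three-atom chain meet the two alkene carbons, oxygen at C9 and nitrogen at C1. Two bonds form: O7-C9 forms between the oxygen end and one alkene carbon, and N8-C1 forms between the nitrogen end and the other. C9-C1 drops to a single bond, and O7-N2 drops to a single bond. Each alkene carbon keeps its hydrogen and its bond to a carbonyl carbon, and the cyclopropyl group stays on the imide nitrogen. New in `O=C1N(C2CC2)C(=O)[C@H:1]2[N:8]=[N:2][O:7][C@@H:9]12` is a five-membered ring of C1, N8, N2, O7 and C9, fused to the imide ring along C9-C1. C1 now bears N8, C9 now bears O7, and every atom of the product is formally neutral. Barriers from the separated molecules, in electronic energy, in the gas phase, on geometries optimised at B3LYP-D3(BJ)/def2-SVP. At B3LYP-D3(BJ)/def2-SVP this step's barrier is 24.3 kcal/mol, at B3LYP-D3(BJ)/def2-TZVP 27.6 kcal/mol: a move by +3.3 kcal/mol. Over 75 steps of the class, computed alike, that change has a median of +3.5 kcal/mol; its middle eight tenths run from +3.0 kcal/mol to +4.0 kcal/mol: this step lies inside that span. The barrier at B3LYP-D3(BJ)/def2-SVP with the class's median added came within 0.5 kcal/mol of the barrier at B3LYP-D3(BJ)/def2-TZVP in eight of ten or more of these steps: allow for as much on a next step of the class. Held against this step: the sum, 27.8 kcal/mol, lies 0.2 kcal/mol from the barrier at B3LYP-D3(BJ)/def2-TZVP, 27.6 kcal/mol: inside the allowance.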